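`CC(C)(C)/[CH:1]=[CH:2]\[CH2:3][N:6]=[N+:4]=[N-:5]>>CC(C)(C)[C@H:1]([CH:2]=[CH2:3])[N:5]=[N+:4]=[N-:6]`

`c1ccc(/[CH:1]=[CH:2]\[CH2:3][N:6]=[N+:4]=[N-:5])nc1>>c1ccc([C@@H:1]([N:5]=[N+:4]=[N-:6])[CH:2]=[CH2:3])nc1`

As drawn, from left to right, either reaction is a [3,3]-sigmatropic shift of an allylic azide (Winstein rearrangement).

The single change between the two structures sits on C1: the tert-butyl member carries a tert-butyl group there, the 2-pyridyl member a 2-pyridyl group. The tert-butyl group is one carbon bearing three methyl groups. The 2-pyridyl group is a six-membered ring with one nitrogen in it, attached through the ring carbon next to that nitrogen. Both molecules share a three-carbon allyl chain, with C1 double-bonded to C2 and with C3 a methylene carrying the azide. Along the azide, N6 sits on C3, N4 stands in the middle and N5 is the free end. In both reactions one bond forms, N5-C1, and one bond breaks, N6-C3. C2-C1 drops to a single bond and C3-C2 rises to a double bond. The changed group stands directly on a reacting atom: C1 is the carbon that takes up the new bond to nitrogen. Each product is again an allylic azide, attached through N5 at C1, with N6 as its free end. C1 holds a hydrogen, the member's group, the azide and a vinyl unit made of C2 and C3, with C3 a terminal methylene.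

One set of geometries, from B3LYP-D3(BJ)/def2-SVP, serves both levels; every barrier below is an electronic energy in the gas phase; gaps of 1.0 kcal/mol or less are left uncalled; the zero of both barriers is the reactant at its lowest located minimum. The tert-butyl member comes to a barrier of 24.3 kcal/mol at B3LYP-D3(BJ)/def2-SVP, the 2-pyridyl member to one of 26.5 kcal/mol; between the two lies a gap of 2.2 kcal/mol, the tert-butyl member being the lower. For the tert-butyl member the barrier at B3LYP-D3(BJ)/def2-TZVP is 22.3 kcal/mol, for the 2-pyridyl member it is 24.0 kcal/mol; between the two lies a gap of 1.7 kcal/mol, the tert-butyl member being the lower. With the change of level the tert-butyl member's barrier moves by -2.0 kcal/mol and the 2-pyridyl member's by -2.5 kcal/mol; the 2-pyridyl member's barrier less the tert-butyl member's makes a gap of +2.2 kcal/mol before the change and of +1.7 kcal/mol after, a move of 0.5 kcal/mol. Over 106 counted pairs, made of 82 reactions of this class, the median size of a barrier's move is 2.3 kcal/mol, that of a gap's move 0.4 kcal/mol; 0.9 kcal/mol or less is the move of eight gaps in ten; counted over the 92 pairs whose gap is called at B3LYP-D3(BJ)/def2-SVP: the same order at B3LYP-D3(BJ)/def2-TZVP in 86, the other order in none, too close to call in 6; this pair is one of those counted. When a further pair of the class is taken up, the gap at B3LYP-D3(BJ)/def2-TZVP is usually found within 0.9 kcal/mol of the gap at B3LYP-D3(BJ)/def2-SVP; against a gap's 0.4 kcal/mol, a barrier's own median move is 2.3 kcal/mol: twice as much or more; how true either level is lies outside these numbers. With 0.5 kcal/mol, the move of this pair's gap lies within the allowance of 0.9 kcal/mol; and the order stands: the lower barrier is the tert-butyl member's at B3LYP-D3(BJ)/def2-SVP and at B3LYP-D3(BJ)/def2-TZVP.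

How often such an estimate holds was counted on some computed cases of the class; for further cases it may hold less often.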